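What is bonded to what on each side of this step, and which bonds between labelled atoms are new or gone? On the left side of `FC(F)(F)c1ccc(S[C:7]([O:2][CH2:8][CH:9]=[CH2:1])=[S:3])cc1>>FC(F)(F)c1ccc(S[C:7](=[O:2])[S:3][CH2:1][CH:9]=[CH2:8])cc1`, C7 carries S3 by a double bond, O2 by a single bond, and a third, unlabelled sulfur atom by a single bond. That unlabelled sulfur bears a benzene ring, and the trifluoromethyl group stands on the ring carbon opposite it. O2 bears an allyl group: the methylene carbon C8 is joined to C9, which carries one hydrogen and a double bond to the terminal methylene carbon C1.

The step drawn here, read from left to right, is a [3,3] rearrangement of an O-allylic thiono compound to the S-allylic thiolo compound, drawn as one step.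

S3, C7, O2, C8, C9 and C1 make up one open chain of six atoms in the reactant, with a double bond at each end. On the product side a new bond, S3-C1, joins the two ends of that chain, and O2-C8 is gone. C7-O2 rises to a double bond, and S3-C7 drops to a single bond. C8-C9 rises to a double bond, and C9-C1 drops to a single bond. The product is an isomer of the reactant, in which C7 carries O2 by a double bond and two sulfur atoms by single bonds. O2 is bonded to C7 alone. Each sulfur atom on C7 carries a carbon group, the substituted benzene ring on one and the allyl group on the other. That allyl group is attached to S3 through C1, and C8 is now its terminal methylene carbon.

The geometries come from B3LYP-D3(BJ)/def2-SVP and stay the same at both levels; by reaction energy is meant the difference between the reactant and the product, each at its lowest located minimum; all energies are electronic energies in the gas phase. The reaction energy of this step is -12.1 kcal/mol at M06-2X/def2-TZVP, -13.5 kcal/mol at ωB97M-V/def2-TZVP: a shift of -1.4 kcal/mol. Over 344 counted steps of this class, shifts run from -1.8 kcal/mol to -1.1 kcal/mol in eight cases of ten, with a median of -1.4 kcal/mol; this step is among those counted and lies inside that span. Given a further step of the class, take 1.4 kcal/mol off its reaction energy at M06-2X/def2-TZVP to estimate the one at ωB97M-V/def2-TZVP, usually to within 0.4 kcal/mol, that span's farthest reach from its median; that margin is on the change of level alone. On this step -12.1 kcal/mol less 1.4 kcal/mol gives -13.5 kcal/mol, which is the value computed at ωB97M-V/def2-TZVP to the tenth.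

How often such an estimate holds was counted on some computed cases of the class; for further cases it may hold less often.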